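In `C[O:2][C:1]Cl.CC(C)C[SiH:3](C)C>>CC(C)C[Si:3](C)(C)[C@@H:1](Cl)[O:2]C`, the bonds to make are C1-Si3 and C1-H3, and the bond to break is Si3-H3. The step drawn here, read from left to right, is an insertion of a singlet carbene into the Si-H bond of a hydrosilane.

On the left, C1 carries a chlorine and the methoxy oxygen O2 and nothing else. Si3 carries two methyl groups, an isobutyl group and H3. On the right, C1 has four partners: the chlorine, O2, Si3 and the former H3. So H3 has moved from silicon to carbon, and silicon has gained a bond to that same carbon. Both new bonds end on C1, and C1 is a stereocentre in the product as drawn.

A synthetic chemist has plain questions about this step. How high is the barrier? How much energy separates the two sides? And how much do those figures differ from one level of theory to another? The saddle point and the minima on both sides were optimised at B3LYP-D3(BJ)/def2-SVP, and each other level here is a single point on those geometries. Here the level is B3LYP-D3(BJ)/def2-SVP in the gas phase, energies are told in electronic energy and a barrier is measured from the separated molecules, save where something else is named.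

At the level of the optimised structures, the calculation finds a barrier of 5.2 kcal/mol above the separated molecules, in electronic energy at B3LYP-D3(BJ)/def2-SVP in the gas phase. The single point at the second level comes to a barrier of 7.5 kcal/mol above the separated molecules, in electronic energy at M06-2X/def2-TZVP//B3LYP-D3(BJ)/def2-SVP in the gas phase. The single point at the third level brings a barrier of 3.9 kcal/mol above the separated molecules, in electronic energy at PBE0-D3(BJ)/def2-TZVP//B3LYP-D3(BJ)/def2-SVP in the gas phase.

Now the two ends of the path: how far apart do the starting molecules and the product lie? The optimised minima give a reaction energy of -66.2 kcal/mol between the separate, relaxed molecules of the two sides, in electronic energy at B3LYP-D3(BJ)/def2-SVP in the gas phase. The second level comes to a reaction energy of -64.5 kcal/mol between the separate, relaxed molecules of the two sides, in electronic energy at M06-2X/def2-TZVP//B3LYP-D3(BJ)/def2-SVP in the gas phase. The third level brings a reaction energy of -66.5 kcal/mol between the separate, relaxed molecules of the two sides, in electronic energy at PBE0-D3(BJ)/def2-TZVP//B3LYP-D3(BJ)/def2-SVP in the gas phase.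

Back to the barrier, with each single point set against the level of the optimised structures. Taking the second level, in electronic energy in the gas phase, the change from B3LYP-D3(BJ)/def2-SVP to M06-2X/def2-TZVP//B3LYP-D3(BJ)/def2-SVP raises the barrier, counted from the separated molecules, by 2.3 kcal/mol. For the remaining level, in electronic energy in the gas phase, the change from B3LYP-D3(BJ)/def2-SVP to PBE0-D3(BJ)/def2-TZVP//B3LYP-D3(BJ)/def2-SVP lowers the barrier, counted from the separated molecules, by 1.3 kcal/mol.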